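Notes to self, reactant end of the path: two partners, every bond as drawn on the left of this step, `C[C:1](C)=[S+:4][O-:6].CC(C)(C)C[C:8]#[CH:2]>>CC(C)(C)C[C:8]1=[CH:2][O:6][S:4][C:1]1(C)C`. The step drawn here, read from left to right, is a 1,3-dipolar cycloaddition of a sulfine (a thiocarbonyl oxide) to an alkyne.

Left side. The sulfine is a chain of three atoms, C1, S4 and O6. C1 carries two methyl groups and a double bond to S4. S4 carries a formal positive charge, and O6, bonded to S4, carries a formal negative charge. The alkyne brings a unit of two atoms, C8 and C2, joined by a triple bond. C2 is the terminal carbon with its hydrogen, and C8 is the inner carbon, bearing a methylene linked to a tert-butyl group.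

Right side. Three atoms plus two atoms make the five-membered ring of the product, and the formal charges are gone. Two bonds form, C1-C8 and O6-C2, so the ring closes through S4. C1 now holds its two methyl groups, S4 and C8, which means C1-S4 drops to a single bond. C8-C2 is drawn triple on the left and double on the right. C2 ends up with O6, its hydrogen and the double bond to C8. C8 ends up with C1, the methylene and that same double bond.

For later reference, energies are given in electronic energy at B3LYP-D3(BJ)/def2-SVP in the gas phase, unless something else is named, and a barrier is counted from the complex of the two partners. Likewise, bond orders are Wiberg bond orders in the IAO basis and charges are IAO charges.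

The two distances to watch are C1 to C8 and O6 to C2. 4% into the stretch of the path in which the bonds change, the electronic energy at B3LYP-D3(BJ)/def2-SVP in the gas phase stands at 14.3 kcal/mol above the complex of the two partners; C1-C8 is 2.67 Å long (bond order 0.06), O6-C2 is 2.40 Å long (0.08).

Where does the transition state lie? The transition state comes at 38% of the stretch of the path in which the bonds change.

How far have the bond changes come there? Judged by how far the bond changes have come, the transition state is early.

How high does the transition state stand? The calculation gives a 23.0 kcal/mol barrier in electronic energy above the complex of the two partners at B3LYP-D3(BJ)/def2-SVP in the gas phase. Beside it stands a 30.3 kcal/mol barrier in electronic energy above the complex of the two partners at ωB97M-V/def2-TZVP//B3LYP-D3(BJ)/def2-SVP in the gas phase.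

The path runs in one stage.

Now C1-C8 and O6-C2 once more, beyond the transition state. 51% into the stretch of the path in which the bonds change, the electronic energy at B3LYP-D3(BJ)/def2-SVP in the gas phase stands at 20.3 kcal/mol above the complex of the two partners; C1-C8 is 2.18 Å long (bond order 0.48), O6-C2 is 1.92 Å long (0.53). The point at 51% of that stretch is not the path's end: its energy stands 66.4 kcal/mol above the minimum at the product end of the path. Next comes a reaction energy in electronic energy between the minima at the two ends of the path at B3LYP-D3(BJ)/def2-SVP in the gas phase that comes to -46.1 kcal/mol. The def2-SVP basis is too small for the bonds of oxidised sulfur. On the same geometries the more reliable ωB97M-V/def2-TZVP gives this step a reaction energy of -37.4 kcal/mol.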